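Seen with nothing but the structures at hand, the drawing calls up one thought, a six-membered ring giving up dinitrogen: `CC(C)C[C:7]1=[C:8](Cl)[CH2:4][N:9]=[N:3][CH2:2]1>>CC(C)C[C:7]([C:8](Cl)=[CH2:4])=[CH2:2].[N:9]#[N:3]`. As drawn, from left to right, this step is a retro-Diels-Alder loss of dinitrogen from a 3,6-dihydropyridazine to a diene. Reading round the ring of the reactant, C7 carries the isobutyl group and is double-bonded to C8, which carries the chlorine. C8 is joined to the ring methylene carbon C4, and C7 to the ring methylene carbon C2. C4 is bonded to N9, C2 is bonded to N3, and a double bond joins N3 and N9. Two bonds break, C4-N9 and C2-N3. C4-C8 and C7-C2 rise to double bonds, C8-C7 drops to a single bond, and N3-N9 becomes the triple bond of dinitrogen.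

The forecaster reasoned that both carbon-nitrogen bonds would break at once. The pi electrons should then shift round the ring and leave C2 and C4 as terminal methylene carbons. The forecaster argued that the strength of the forming triple bond would make the loss of dinitrogen enormously favourable. That strength should also ease the climb to the transition state. The transition state should therefore come early, with both carbon-nitrogen bonds stretched only partway. The forecaster expected the substituents to break the symmetry slightly. The forecaster mistakenly held that chlorine on C8 should help delocalise the radical-like character developing at C4, though such an allylic radical spreads to C7, not to the middle carbon C8 or its chlorine. On that premise, the chlorine should weaken C4-N9 a little and make it the more advanced bond, longer at the transition state. C2-N3, beside the carbon with the alkyl group, was expected to lag. The forecaster assumed that the gap between the two lengths would stay small, since both bonds would have to weaken for the nitrogen to leave.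

The two breaking bonds are the place to begin. The optimised reactant has C4-N9 measuring 1.50 Å at the reactant end of the path and C2-N3 measuring 1.50 Å. At the saddle point the calculation has C4-N9 measuring 1.84 Å at the transition state. The forecast of 2.30 Å for C4-N9 came out 0.46 Å too long. The bond on the alkyl side shows C2-N3 measuring 1.84 Å. The forecast of 2.15 Å for C2-N3 came out 0.31 Å too long. C4-N9 at the transition state, 1.84 Å, and C2-N3, 1.84 Å, are about the same.

How far have the bonds come at that point? For this question, by bond order is meant the Wiberg bond order in the IAO basis, by charge the IAO charge, at B3LYP-D3(BJ)/def2-SVP. The two breaking bonds show a bond order of 0.58 for C4-N9 at the transition state and a bond order of 0.58 for C2-N3. Among the bonds that build up, the saddle point has a bond order of 1.28 for C4-C8, a bond order of 1.27 for C7-C2 and a bond order of 2.36 for N3-N9. The one ring bond heading for a single bond has a bond order of 1.49 for C8-C7. The four atoms at the ends of the breaking bonds carry charges as well. The path runs from C4 with a charge of -0.19 e at the reactant end of the path to C4 with a charge of -0.23 e at the transition state. The other carbon end runs from C2 with a charge of -0.18 e at the reactant end of the path to C2 with a charge of -0.21 e at the transition state. On the nitrogen side the path runs from N3 with a charge of -0.09 e at the reactant end of the path to N3 with a charge of -0.06 e at the transition state. Its neighbour runs from N9 with a charge of -0.09 e at the reactant end of the path to N9 with a charge of -0.06 e at the transition state. Along the path the bonds change in one stage, and along the path C2-N3 and C4-N9 change together. As to progress, C4-N9 stands at 39% of its change in bond order at the transition state, and C2-N3 stands at 40% of its change in bond order. The two breaking bonds have made 40% of their change in bond order on average. The blind forecast that the transition state would be early holds: this is an early transition state.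

The energy of the step remains to be placed. Barriers are counted from the minimum at the reactant end of the path; unless something else is named they are given in electronic energy, in the gas phase, at ωB97M-V/def2-TZVP//B3LYP-D3(BJ)/def2-SVP. The calculation finds a -36.6 kcal/mol reaction energy in electronic energy between the minima at the two ends of the path at ωB97M-V/def2-TZVP//B3LYP-D3(BJ)/def2-SVP in the gas phase for the whole step. The height of the saddle point comes last. In the calculation, the barrier in electronic energy above the minimum at the reactant end of the path in the gas phase, always with the saddle point and the minima on both sides as optimised at B3LYP-D3(BJ)/def2-SVP, comes to 10.9 kcal/mol at B3LYP-D3(BJ)/def2-SVP, 13.3 kcal/mol at M06-2X/6-31G(d), 15.1 kcal/mol at PBE0-D3(BJ)/def2-SVP, 16.7 kcal/mol at ωB97X-D/def2-SVP and 13.7 kcal/mol at ωB97M-V/def2-TZVP. The blind forecast of 27.0 kcal/mol for the barrier in electronic energy above the minimum at the reactant end of the path at ωB97M-V/def2-TZVP//B3LYP-D3(BJ)/def2-SVP in the gas phase came out 13.3 kcal/mol too high.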